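`Brc1ccc([C:8](=[CH2:5])[N-:3][N+:2]#[C:1]c2ccccc2)cc1`

Start with what you can read off the drawing. Look at the open chain: a phenyl ring sits on C1, a bromophenyl group sits on C8, and C5 is a methylene end, joined by a double bond to C8. Between C1 and C8 run two nitrogens, N2 with a formal positive charge and N3 with a formal negative charge. Keep your eye on the two chain ends, C1 and C5. Now the step itself: `Brc1ccc([C:8](=[CH2:5])[N-:3][N+:2]#[C:1]c2ccccc2)cc1>>Brc1ccc([C:8]2=[N:3][N:2]=[C:1](c3ccccc3)[CH2:5]2)cc1`.

What has to change? The bond C1-C5 forms. C8-C5 drops to a single bond, and N3-C8 rises to a double bond. C1-N2 is drawn triple on the left and double on the right. The product holds a five-membered ring with two nitrogens in it. The step drawn here, read from left to right, is a 1,5-electrocyclisation of an N-vinyl nitrile imine.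

How high is the climb to the saddle point? And is that height one number, or do several correct numbers belong to the same structure? You need a convention to begin with. Unless something else is named, an energy here is an electronic energy at ωB97M-V/def2-TZVP on geometries from B3LYP-D3(BJ)/def2-SVP in the gas phase, and a barrier is counted from the reactant at its lowest located minimum. The calculation gives this ring closure a 12.9 kcal/mol barrier in electronic energy above the reactant at its lowest located minimum at ωB97M-V/def2-TZVP//B3LYP-D3(BJ)/def2-SVP in the gas phase.

What becomes of that figure on the same geometries? With the saddle point and the minima on both sides kept as optimised at B3LYP-D3(BJ)/def2-SVP, the barrier in electronic energy above the reactant at its lowest located minimum in the gas phase comes to 16.1 kcal/mol at B3LYP-D3(BJ)/def2-SVP, 13.2 kcal/mol at B3LYP-D3(BJ)/6-31G(d), 17.8 kcal/mol at M06-2X/def2-TZVP and 12.9 kcal/mol at ωB97M-V/def2-TZVP. How far does each figure move from the level that supplied the geometries? Going from B3LYP-D3(BJ)/def2-SVP to B3LYP-D3(BJ)/6-31G(d)//B3LYP-D3(BJ)/def2-SVP, in electronic energy in the gas phase, lowers the barrier, counted from the reactant at its lowest located minimum, by 2.9 kcal/mol. Against that same reference, going from B3LYP-D3(BJ)/def2-SVP to M06-2X/def2-TZVP//B3LYP-D3(BJ)/def2-SVP, in electronic energy in the gas phase, raises the barrier, counted from the reactant at its lowest located minimum, by 1.7 kcal/mol.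

Where does the step lead, once the ring stands? The ring closure has a reaction energy in electronic energy between the minima at the two ends of the path at B3LYP-D3(BJ)/def2-SVP in the gas phase that comes to -42.1 kcal/mol. The same step has a reaction energy in electronic energy between the minima at the two ends of the path at ωB97M-V/def2-TZVP//B3LYP-D3(BJ)/def2-SVP in the gas phase that comes to -52.3 kcal/mol.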